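`CCC(=O)c1cccc([C:5]#[N+:9][S-:7])c1.Br[C:1]#[CH:2]>>CCC(=O)c1cccc(-[c:5]2[n:9][s:7][c:1](Br)[cH:2]2)c1`

`O=C(c1cccc([C:5]#[N+:9][S-:7])c1)C(F)(F)F.Br[C:1]#[CH:2]>>O=C(c1cccc(-[c:5]2[n:9][s:7][c:1](Br)[cH:2]2)c1)C(F)(F)F`

One class holds both reactions shown: taken from left to right as drawn, either one is a 1,3-dipolar cycloaddition of a nitrile sulfide to an alkyne.

One change separates the two: the propanoyl member has an ethyl group on its ketone carbon, and the trifluoroacetyl member has a trifluoromethyl group there. Nothing else differs.

Left-hand side, both members: two molecules. One is the aryl nitrile sulfide, with C5 triple-bonded to N9, S7 attached to N9, a formal plus on N9 and a formal minus on S7. The other is bromoacetylene, with the bromine on C1, the hydrogen on C2 and a triple bond C1-C2.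

Right-hand side: one molecule. Its benzene ring carries a new five-membered ring built from one nitrogen, one sulfur and three carbons.

New bonds, for both members: C5-C2 forms and S7-C1 forms, and these two close the ring. No bond is gone entirely: every pair of atoms bonded on the left-hand side is still bonded on the right-hand side. C5-N9 and C2-C1, drawn triple on the left-hand side, are ring bonds on the right-hand side, and the formal charges on N9 and S7 are gone.

The changed group, on each side of each reaction, sits on the ketone carbon, which is attached to the benzene ring meta to the ring carbon bearing C5. It stands on no atom whose bonds change and next to none: three ring carbons lie between the ketone carbon and C5, and the changed group lies beyond the ketone carbon.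

Two reaction energies within 1.0 kcal/mol of each other are too close to call; otherwise the more negative one is named as the lower; the four numbers rest on the structures optimised at B3LYP-D3(BJ)/def2-SVP; a reaction energy is, for both members, the difference between the separate, relaxed molecules of the two sides, left-hand side subtracted from right-hand side; gas phase and electronic energy are common to the four reaction energies.

At B3LYP-D3(BJ)/def2-SVP the reaction energy of the propanoyl member is -85.3 kcal/mol and that of the trifluoroacetyl member -86.4 kcal/mol, so that the trifluoroacetyl member lies 1.1 kcal/mol lower.

Taken at ωB97M-V/def2-TZVP, the reaction energy is -91.6 kcal/mol in the propanoyl member's case and -93.0 kcal/mol in the trifluoroacetyl member's; the trifluoroacetyl member's reaction energy is the lower of the two, by 1.4 kcal/mol.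

The difference, the trifluoroacetyl member's reaction energy less the propanoyl member's, is what a formal exchange would cost or give: the trifluoroacetyl member's reaction forwards together with the propanoyl member's backwards.

Putting ωB97M-V/def2-TZVP in place of B3LYP-D3(BJ)/def2-SVP shifts the propanoyl member's reaction energy by -6.3 kcal/mol and the trifluoroacetyl member's by -6.6 kcal/mol; with its sign, the difference is -1.1 kcal/mol before and -1.4 kcal/mol after the change, 0.3 kcal/mol apart.

The count for this class covers 363 pairs built from 281 reactions: one reaction energy shifts by 6.6 kcal/mol and a pair's difference by 0.5 kcal/mol (median sizes); in eight pairs out of ten the difference changes by 1.1 kcal/mol at most; of 186 pairs with a lower member at B3LYP-D3(BJ)/def2-SVP, that member is still the lower at ωB97M-V/def2-TZVP in 164, the other one in 6, and the call is too close in 16; that count includes this pair.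

On a further pair from this class, estimate the difference at ωB97M-V/def2-TZVP by the one at B3LYP-D3(BJ)/def2-SVP; eight times out of ten the two lie within 1.1 kcal/mol; the lower member stays the lower in 164 of 186 pairs that can be ranked; single reaction energies are shifted at least twice as much, 6.6 kcal/mol against 0.5 kcal/mol in the median; the counts compare one setting with the other and give no verdict on either level.

This pair's own difference changes by 0.3 kcal/mol between the two settings, within the rule's 1.1 kcal/mol; the ranking is the same both times: the trifluoroacetyl member lies lower at B3LYP-D3(BJ)/def2-SVP and at ωB97M-V/def2-TZVP.

How often such an estimate holds was counted on some computed cases of the class; for further cases it may hold less often.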